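I start with what a first look sees: `COC(OC)c1ccc[c:9]([N+:3]#[C-:8])c1>>COC(OC)c1ccc[c:9]([C:8]#[N:3])c1`.

The forecaster thought of a pivot at once.

As drawn, from left to right, this step is a rearrangement of an isocyanide to a nitrile.

I read the drawing slowly. C9 is a ring carbon. It holds N3, and N3 holds C8 by a triple bond. N3 carries a formal plus and C8 a formal minus on the left, and both marks are gone on the right. The bond C9-N3 breaks and C9-C8 forms. The dimethoxymethyl group stands meta to C9.

Now I follow the forecaster's line, one step at a time. It pictured C8 and N3 swinging as one unit around C9. The forecaster expected that unit to lie side-on to C9 at the saddle point. The unit should stay bound the whole way, so the climb should stay short of a dissociation energy. The aryl ring should help somewhat by delocalising into the bridging arrangement. The meta acetal group should be too remote to matter. The forecaster concluded that the barrier should sit under that of a simple alkyl isocyanide.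

Next come the lengths. The forecaster expected C9-C8 to be the longer of the two bonds at the saddle point. The new bond would have tightened little by then, and the nitrogen would already have pulled away from C9. The forecaster judged both bonds to be near their midpoints, so it concluded that the saddle point would be central.

I note that and go to the calculation, taking one question at a time.

The breaking bond comes up now. It begins with C9-N3 at 1.38 Å at the reactant end of the path. The saddle point shows C9-N3 at 1.79 Å at the transition state. The forecast of 1.82 Å for C9-N3 came out 0.03 Å too long, which counts as a hit.

Now the new bond. Its finished length is C9-C8 at 1.44 Å at the product end of the path. The saddle point shows C9-C8 at 1.64 Å at the transition state. The forecast of 1.88 Å for C9-C8 came out 0.24 Å too long.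

Lengths alone leave me short of the electrons, so I look at them next. The charges are IAO charges and the bond orders are of Wiberg's kind, in the IAO basis, at B3LYP-D3(BJ)/def2-SVP. N3 starts from -0.10 e on N3 at the reactant end of the path and comes to -0.17 e on N3 at the transition state. C8 starts from -0.08 e on C8 at the reactant end of the path and comes to -0.07 e on C8 at the transition state.

Then the bonds as bonds. The saddle point carries a bond order of 0.69 for C9-C8 and a bond order of 0.44 for C9-N3. The two forming and breaking bonds have made 61% of their change in bond order on average, with a synchronicity of 0.98 at the transition state. Along the path the bonds change in one stage. The blind forecast that the transition state would be central does not hold: the saddle point is late.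

Only the energy remains. The level is ωB97X-D/def2-TZVP//B3LYP-D3(BJ)/def2-SVP in the gas phase and the energies are given in electronic energy, unless something else is named; a barrier is counted from the minimum at the reactant end of the path. Over the whole path the calculation gives a reaction energy of -20.4 kcal/mol in electronic energy between the minima at the two ends of the path at ωB97X-D/def2-TZVP//B3LYP-D3(BJ)/def2-SVP in the gas phase.

Does the medium move the climb? Going from the gas phase to the SMD (solvation model based on density) continuum model of acetonitrile at B3LYP-D3(BJ)/def2-SVP, in electronic energy, moves the barrier, counted from the reactant at its lowest located minimum, by 0.5 kcal/mol, which counts as about the same.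

Now the barrier itself, one method after another. On the geometries optimised at B3LYP-D3(BJ)/def2-SVP, the saddle point's and those of the minima on both sides, the barrier in electronic energy above the minimum at the reactant end of the path in the gas phase comes to 42.1 kcal/mol at B3LYP-D3(BJ)/def2-SVP, 39.0 kcal/mol at B3LYP-D3(BJ)/6-31G(d), 37.4 kcal/mol at M06-2X/6-311+G(d,p), 38.4 kcal/mol at M06-2X/6-31G(d) and 38.9 kcal/mol at ωB97X-D/def2-TZVP. The blind forecast of 36.0 kcal/mol for the barrier in electronic energy above the minimum at the reactant end of the path at ωB97X-D/def2-TZVP//B3LYP-D3(BJ)/def2-SVP in the gas phase came out 2.9 kcal/mol too low.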